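The first glance falls on the drawn step, `C/[CH:8]=[N:9]\[C:7](N)(O)[NH2:4]>>C[C@@H:8](/[N:9]=[C:7](/N)O)[NH2:4]`. The forecaster pictured an amino group shifting within one molecule, with N4 swinging across from C7 to C8. The drawing itself supports a plain inventory of what is at stake. C7 is a tetrahedral carbon that bears N4 as an amino group, a second amino group, a hydroxyl group and N9. N9 is double-bonded to C8, and C8 carries a methyl group and a hydrogen. On the product side C8 holds the methyl group, the hydrogen, N4 and N9, while C7 keeps its second amino group and its hydroxyl group. Bond by bond, N4-C8 forms and C7-N4 breaks, C8-N9 drops to a single bond and C7-N9 rises to a double bond. At the transition state the reacting atoms C7, N9, C8 and N4 form a ring of four atoms.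

The forecaster reasoned that this ring would be costly. It argued that the lone pair of N4 would have to reach C8 at an acute angle while N4 stayed partly bound to C7. Several features should lower that cost, the forecaster thought. The lone pairs of the second amino group and the hydroxyl group should support C7 as its bond to N4 lengthens. The forecaster judged that C8 would readily accept a nitrogen nucleophile. The forecaster expected a clearly downhill step, with a tetrahedral carbon bearing four heteroatoms giving way to a conjugated unit around C7 and N9. It reasoned that an exothermic step should reach its transition state somewhat before the midpoint of the path. The forecaster concluded with a figure for the barrier and a length for each of the two bonds. It expected C7-N4 to be clearly stretched and N4-C8 to be longer still at an early transition state.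

The calculation takes up these questions one at a time, beginning with the energy of the step. What follows is electronic energy at M06-2X/def2-TZVP on geometries from B3LYP-D3(BJ)/def2-SVP in the gas phase wherever nothing else is named, with each barrier counted from the minimum at the reactant end of the path. The overall step comes with a reaction energy in electronic energy between the minima at the two ends of the path at M06-2X/def2-TZVP//B3LYP-D3(BJ)/def2-SVP in the gas phase that comes to -18.6 kcal/mol. The climb to the transition state comes out as a barrier in electronic energy above the minimum at the reactant end of the path at M06-2X/def2-TZVP//B3LYP-D3(BJ)/def2-SVP in the gas phase that comes to 52.5 kcal/mol. The blind forecast of 30.0 kcal/mol for the barrier in electronic energy above the minimum at the reactant end of the path at M06-2X/def2-TZVP//B3LYP-D3(BJ)/def2-SVP in the gas phase came out 22.5 kcal/mol too low.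

Geometry comes next. The path opens with a C7-N4 distance of 1.45 Å at the reactant end of the path. The saddle point has a C7-N4 distance of 1.59 Å at the transition state; the forecast of 1.90 Å for C7-N4 came out 0.31 Å too long. For the new bond, the reference is an N4-C8 distance of 1.49 Å at the product end of the path. The optimised saddle point holds the same pair of atoms at an N4-C8 distance of 1.85 Å at the transition state; the forecast of 2.05 Å for N4-C8 came out 0.20 Å too long.

Distances alone leave open how the electrons are shared out across the ring. The charges are IAO charges and the bond orders are of Wiberg's kind, in the IAO basis, at B3LYP-D3(BJ)/def2-SVP. The two bonds to N4 have a bond order of 0.55 for N4-C8 at the transition state and a bond order of 0.79 for C7-N4. The two bonds to N9 have a bond order of 1.30 for C8-N9 and a bond order of 1.13 for C7-N9. Turning to the atoms, N4 carries -0.56 e on N4 at the reactant end of the path and then -0.43 e on N4 at the transition state. C8 carries 0.07 e on C8 at the reactant end of the path and then 0.20 e on C8 at the transition state. C7 carries 0.49 e on C7 at the reactant end of the path and then 0.50 e on C7 at the transition state.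

What remains is the look of the transition state. As for the course of the reaction, the path runs in one stage. The computed structure has a synchronicity of 0.54 at the transition state. N4-C8 stands at 57% of its change in bond order at the transition state, and C7-N4 stands at 21% of its change in bond order. On average the two forming and breaking bonds stand at 39% of their change in bond order. The blind forecast that the transition state would be early holds: the transition state is early.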